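`O=C(N[C@H]1[C@@H]2N(C(=C(C[CH:2]=[CH2:5])CS2)C(=O)O)C1=O)[C@H](N)c1ccc(cc1)O.c1c([C:4]#[N+:6][O-:3])ccc(c1)F`

The bonds to make are C5-C4 and C2-O3, in `O=C(N[C@H]1[C@@H]2N(C(=C(C[CH:2]=[CH2:5])CS2)C(=O)O)C1=O)[C@H](N)c1ccc(cc1)O.c1c([C:4]#[N+:6][O-:3])ccc(c1)F>>[C@H]12[C@H](NC(=O)[C@@H](c3ccc(cc3)O)N)C(=O)N2C(=C(CS1)C[C@H:2]1[O:3][N:6]=[C:4](c2ccc(cc2)F)[CH2:5]1)C(O)=O`. The reaction is a cycloaddition of a nitrile oxide to a terminal alkene. No bond is drawn as broken. C5-C2 drops to a single bond, and C4-N6 is drawn as a triple bond in the reactant and as a double bond in the product.

Now the neighbours of the reacting atoms. C5 is a bare terminal methylene carbon. C2 carries one hydrogen and a methylene group, and that group ties it to the six-membered sulfur ring of the substrate. On the other partner, C4 carries the fluorophenyl ring, N6 bears the formal positive charge and O3 the formal negative charge. The acid, the amide, the amine and the phenol stand on none of the reacting atoms. The product carries a new five-membered ring.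

That leaves plain questions for anyone planning this coupling. How close are the reacting atoms at the transition state? How far have the bonds changed there? Which partner gives up charge? How high does the barrier lie, and where does the step finish? A neural network potential named OrbMol v2 provided both geometries and energies. The potential was trained to match ωB97M-V with def2-TZVPD. Geometries and energies both include a correction from a small network trained on like steps at the potential's target DFT level.

The saddle point shows lengths of 2.12 Å for C5-C4 and 2.31 Å for C2-O3 at the saddle. For the bonds and the charges, bond orders (Wiberg) and charges were computed with GFN2-xTB. The two new bonds come out with a bond order of 0.29 for C5-C4 in the transition structure and a bond order of 0.19 for C2-O3. For the bonds of the alkene and the nitrile oxide, the same structure has a bond order of 1.67 for C5-C2, a bond order of 2.05 for C4-N6 and a bond order of 1.37 for N6-O3.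

On the charge question, the substrate has given up electron density at the saddle point, and the fluorophenyl nitrile oxide has taken up electron density at the saddle point.

Next, the energies. For everything that comes now, values are gas-phase electronic energy, counted from the separate molecules. The calculation gives a barrier that comes to 7.2 kcal/mol. The balance of the whole step is an energy of reaction of -61.5 kcal/mol between the separated, relaxed molecules of both sides. The path began from a single initial conformer. The drawing leaves out a hydrogen bond from a hydroxyl hydrogen to N6, present at the end.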